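`CC/[CH:1]=[N+:4](/C)[CH2-:5].Cl[C:9]#[CH:7]>>CC[C@@H:1]1[N:4](C)[CH2:5][CH:7]=[C:9]1Cl`

`CC/[CH:1]=[N+:4](/C)[CH2-:5].CO[C:9]#[CH:7]>>CC[C@H:1]1[N:4](C)[CH2:5][CH:7]=[C:9]1OC`

One class holds both reactions shown: taken from left to right as drawn, either one is a 1,3-dipolar cycloaddition of an azomethine ylide to an alkyne.

One swap separates the two: C9 carries a chlorine atom in the chloro member and a methoxy group, attached through its oxygen, in the methoxy member. On the left of each arrow stand two separate molecules. One is the azomethine ylide, identical in both members, with C1 double-bonded to N4, a formal positive charge on N4 and a formal negative charge on the methylene carbon C5. The other is the alkyne, C9 triple-bonded to C7, with a hydrogen on C7. On the right stands one molecule, a five-membered ring running N4, C1, C9, C7, C5. The bond changes are the same for both members. Two new bonds appear that the left side lacks: C1-C9 forms and C5-C7 forms. No bond is lost outright. C1-N4 drops to a single bond, C9-C7 drops to a double bond, and the formal charges on N4 and C5 are gone. The swapped group sits directly on C9 on both sides, and C9 is itself an atom whose bonds change: an alkyne carbon on the left, a ring carbon on the right.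

The reaction energies compared come from the single level B3LYP-D3(BJ)/def2-SVP, for the gas phase; two reaction energies within 1.0 kcal/mol of each other are too close to call; otherwise the more negative one is named as the lower; the structures of reactants and products were optimised once, at B3LYP-D3(BJ)/def2-SVP, and their harmonic frequencies come from that level too; either member's reaction energy is a difference between the separate, relaxed molecules of the two sides: right-hand side less left-hand side; each free energy is that of ideal gases at 1 atm and 298.15 K; a product that is one molecule has less free motion than the two reactants had, and only the free energy counts that loss of entropy.

For the reaction energy in electronic energy the calculation returns -94.0 kcal/mol for the chloro member and -96.1 kcal/mol for the methoxy member; the difference comes to 2.1 kcal/mol, and the lower value belongs to the methoxy member.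

In free energy, -76.2 kcal/mol is computed as the reaction energy of the chloro member, -76.2 kcal/mol as that of the methoxy member, one and the same value to the tenth: no lower member is named.

The difference, the methoxy member's reaction energy less the chloro member's, is itself a reaction energy: that of a formal exchange, the methoxy member's reaction run forwards and the chloro member's run backwards.

Between electronic energy and free energy the shifts in reaction energy are +17.8 kcal/mol for the chloro member, +19.9 kcal/mol for the methoxy member; the difference was -2.1 kcal/mol and becomes 0.0 kcal/mol: a change of 2.1 kcal/mol.

For this class the count runs over 545 pairs, which draw on 374 reactions: signs aside, the median is 17.7 kcal/mol for a reaction energy's shift and 0.7 kcal/mol for a difference's change, and 1.6 kcal/mol bounds the change in eight pairs out of ten; for the 468 pairs that can be ranked in electronic energy, the ranking in free energy is the same in 429, reversed in none and too close to call in 39; this pair was itself counted.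

Looking ahead to the next pair of this class, carry the difference in electronic energy over unchanged; eight times out of ten the difference in free energy lies within 1.6 kcal/mol of that; the ranking is kept in 429 of 468 ranked pairs; the 0.7 kcal/mol of a difference compares with 17.7 kcal/mol for a reaction energy on its own: at least double; the 1.6 kcal/mol reflects how the differences scatter, not how accurate the harmonic treatment is.

This pair: a change of 2.1 kcal/mol in the difference, outside the 1.6 kcal/mol that covers eight pairs in ten; and a ranking is possible in electronic energy (the methoxy member lower) but not in free energy.

How often such an estimate holds was counted on some computed cases of the class; for further cases it may hold less often.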